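The forecaster had the drawn structures, the list of bonds that change, and the method to be used; it had no energy, no distance and no optimised geometry to lean on. What the drawings show is plain enough. Partner A is `N#CC[N:5]=[N+:2]=[N-:1]`, which bears N1, N2 and N5, and partner B is `[CH:8]#[C:6]C1CC1`, which bears C6 and C8. The cyanomethyl group hangs on N5, the cyclopropyl ring on C6, and C8 carries only a hydrogen. In the product `N#CC[n:5]1[n:2][n:1][cH:8][c:6]1C1CC1` a five-membered ring has closed: N5-C6 forms and N1-C8 forms, so the two substituents end up on neighbouring ring atoms.

From this the forecaster reasoned toward a barrier. It thought that the cyano group would make the azide a slightly better taker of electrons, and that the cyclopropyl group would push the alkyne's donor orbital up a little. The forecaster judged that these effects would help each other only mildly. It expected the cost of bending two linear partners to be the main part of the climb, with a small extra penalty expected from the adjacent substituents. On the geometry, the forecaster reasoned that the bond between the two unsubstituted ends would be the shorter of the forming bonds, and that the bond between the two substituted atoms would be the longer one. The forecaster argued that both distances would still be beyond final bond lengths while the reactants would already be bent, so it expected a transition state in the central region.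

Now to the optimised saddle point, starting with the two new bonds. The bond between the substituted atoms appears as N5-C6 measuring 2.26 Å at the transition state, against N5-C6 measuring 1.37 Å at the product end of the path. The blind forecast of 2.30 Å for N5-C6 at the transition state came out 0.04 Å too long, which counts as a hit. The other contact, between the unsubstituted ends, is found as N1-C8 measuring 2.14 Å. For this distance, the forecast of 2.18 Å for N1-C8 came out 0.04 Å too long, which counts as a hit.

How far has the bonding come at that geometry? A word on definitions is needed here: charges are IAO charges and bond orders are Wiberg bond orders in the IAO basis, at B3LYP-D3(BJ)/def2-SVP. In these terms N5-C6 has made 19% of its change in bond order at the transition state, and N1-C8 has made 24% of its change in bond order. The old multiple bonds can be checked in the same way, and the analysis shows N2-N1 with a bond order of 2.13 and C6-C8 with a bond order of 2.52. As for the look of the saddle point, the blind forecast that the transition state would be central does not hold: this is an early transition state.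

Next comes the cost of bending the two partners, which needs an energy convention: energies are given in electronic energy at ωB97M-V/def2-TZVP//B3LYP-D3(BJ)/def2-SVP in the gas phase, unless something else is named, and a barrier is counted from the separated molecules. Splitting the climb into its parts, the electronic distortion energy of partner A at B3LYP-D3(BJ)/def2-SVP in the gas phase, 19.1 kcal/mol, is larger than that of partner B, 7.2 kcal/mol. Set against these costs is an electronic interaction energy of -14.4 kcal/mol between the two distorted partners at the transition state at B3LYP-D3(BJ)/def2-SVP in the gas phase. On the geometry method itself the climb comes out as a barrier of 12.0 kcal/mol in electronic energy above the separated molecules at B3LYP-D3(BJ)/def2-SVP in the gas phase. The ring closure as a whole has a reaction energy in electronic energy between the separate, relaxed molecules of the two sides at ωB97M-V/def2-TZVP//B3LYP-D3(BJ)/def2-SVP in the gas phase that comes to -74.8 kcal/mol. With the refined energies on the same geometries, the calculation finds a barrier of 18.0 kcal/mol in electronic energy above the separated molecules at ωB97M-V/def2-TZVP//B3LYP-D3(BJ)/def2-SVP in the gas phase. Here the blind forecast of 26.5 kcal/mol for the barrier in electronic energy above the separated molecules at ωB97M-V/def2-TZVP//B3LYP-D3(BJ)/def2-SVP in the gas phase came out 8.5 kcal/mol too high.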